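`c1cc(-c2ccoc2)[n:2][c:3]([N:6]=[N+:7]=[N-:5])c1>>c1cc(-c2ccoc2)[n:2]2[n:5][n:7][n:6][c:3]2c1`

`c1ccc(Oc2ccc[c:3]([N:6]=[N+:7]=[N-:5])[n:2]2)cc1>>c1ccc(Oc2ccc[c:3]3[n:6][n:7][n:5][n:2]23)cc1`

The two reactions drawn here belong to one class: read from left to right, each is an azide-tetrazole ring closure.

What stays the same in the 3-furyl member and the phenoxy member is the reacting core: a pyridine ring in which the ring nitrogen N2 is bonded to C3, and C3 carries an azide chain. That chain is attached through N6, has N7 at its centre and ends in N5; as drawn, N7 bears a formal positive charge and N5 a formal negative charge. In both reactions N2-N5 forms, joining the ring nitrogen to the end of the azide chain. The drawing marks no bond as broken, and each product is an isomer of its reactant. C3-N6 gains double-bond character in the drawn product, and the formal charges of the azide are gone. The new ring has five atoms, N2, N5, N7, N6 and C3: four nitrogens and one carbon. It shares N2 and C3 with the six-membered ring, giving a fused bicycle in each product.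

The one group that is changed stands on the ring carbon bonded to N2 on the side away from C3. That carbon is next to a reacting atom, and neither it nor the group gains or loses a bond. In the 3-furyl member, a furan ring is joined to this carbon directly through one of its ring carbons. In the phenoxy member, an oxygen links this carbon to a phenyl ring. Each group stays in place in its product.

Every barrier below is computed at B3LYP-D3(BJ)/def2-SVP in the gas phase; gaps of 1.0 kcal/mol or less are left uncalled; each structure is optimised at B3LYP-D3(BJ)/def2-SVP, and the harmonic frequencies are computed on it at the same level; the two barriers have the same kind of zero: the reactant at its lowest located minimum; 298.15 K and 1 atm, ideal gas, are the conditions of the free energies.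

In electronic energy one finds a barrier of 19.6 kcal/mol for the 3-furyl member and of 23.7 kcal/mol for the phenoxy member, a gap of 4.1 kcal/mol with the 3-furyl member as the lower.

In free energy the calculation gives 20.1 kcal/mol for the 3-furyl member and 24.0 kcal/mol for the phenoxy member: the two lie 3.9 kcal/mol apart, and the 3-furyl member has the lower barrier.

The 3-furyl member's barrier moves by +0.5 kcal/mol from electronic energy to free energy, the phenoxy member's by +0.3 kcal/mol; taken as the phenoxy member's barrier less the 3-furyl member's, the gap is +4.1 kcal/mol in electronic energy and +3.9 kcal/mol in free energy, a move of 0.2 kcal/mol.

Among 424 counted pairs that 368 reactions of the class form, the median size of a barrier's move is 0.3 kcal/mol, that of a gap's move 0.1 kcal/mol; 0.3 kcal/mol or less is the move of eight gaps in ten; counted over the 82 pairs whose gap is called in electronic energy: the same order in free energy in 79, the other order in none, too close to call in 3; this pair is one of those counted.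

With a further pair of the class in view, carry the gap over from electronic energy to free energy unchanged and allow 0.3 kcal/mol, which covers eight cases of ten; a single barrier is another matter: its median move, 0.3 kcal/mol, is at least twice the gap's, 0.1 kcal/mol; the 0.3 kcal/mol comes from the spread of the gaps' moves and says nothing of the error of the harmonic treatment.

For this pair the gap's move is 0.2 kcal/mol: within the 0.3 kcal/mol that covers eight cases of ten; the 3-furyl member has the lower barrier in electronic energy and in free energy alike: the order holds.

How often such an estimate holds was counted on some computed cases of the class; for further cases it may hold less often.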